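We start with the ring of five atoms in which the bonds change, and we write the step out in full: `[CH:6]#[N+:5][O-:8].FC(F)[C:2](C(F)(F)F)=[O:1]>>FC(F)[C@:2]1(C(F)(F)F)[O:8][N:5]=[CH:6][O:1]1`. On the left, C6 bears a hydrogen and a triple bond to N5, N5 carries the formal plus charge, and O8 carries the formal minus. In the partner, O1 is double-bonded to C2, and C2 holds a difluoromethyl group and a trifluoromethyl group. Two bonds form, C6-O1 and O8-C2, while O1-C2 drops to a single bond and N5-C6 drops to a double bond. As drawn, from left to right, this step is a 1,3-dipolar cycloaddition of a nitrile oxide to a carbonyl group.

How high is the saddle point between these two ends? Which kind of energy do we quote, and from which zero do we count?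

We need one convention before any energy: unless something else is named, an energy here is an electronic energy at ωB97M-V/def2-TZVP on geometries from B3LYP-D3(BJ)/def2-SVP in the gas phase, and a barrier is counted from the separated molecules. On that footing, the calculation gives this step a 7.2 kcal/mol barrier in electronic energy above the separated molecules at ωB97M-V/def2-TZVP//B3LYP-D3(BJ)/def2-SVP in the gas phase. Now we go along the kinds of energy, one at a time. With zero-point energy on the board, we write an 8.8 kcal/mol barrier in electronic energy with zero-point energy above the separated molecules at ωB97M-V/def2-TZVP//B3LYP-D3(BJ)/def2-SVP in the gas phase. The enthalpy of activation is the heat content of the saddle point minus that of the starting molecules, with zero-point and thermal motion included. Next comes a 7.7 kcal/mol barrier in enthalpy above the separated molecules at ωB97M-V/def2-TZVP//B3LYP-D3(BJ)/def2-SVP in the gas phase. For the free energy, we write a 20.6 kcal/mol barrier in free energy (harmonic, 1 atm) above the separated molecules at ωB97M-V/def2-TZVP//B3LYP-D3(BJ)/def2-SVP in the gas phase. We treat the low modes after Grimme and have a 20.7 kcal/mol barrier in free energy (low modes after Grimme, 1 atm) above the separated molecules at ωB97M-V/def2-TZVP//B3LYP-D3(BJ)/def2-SVP in the gas phase. The standard state is the last entry in this column. At the other standard state, the board carries an 18.7 kcal/mol barrier in free energy (harmonic, 1 M) above the separated molecules at ωB97M-V/def2-TZVP//B3LYP-D3(BJ)/def2-SVP in the gas phase and an 18.8 kcal/mol barrier in free energy (low modes after Grimme, 1 M) above the separated molecules at ωB97M-V/def2-TZVP//B3LYP-D3(BJ)/def2-SVP in the gas phase.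

From where do we count? Every number on the board up to now starts from the separated molecules. The two partners also form a complex, and that gives a second zero. Counted from the complex of the two partners the barrier in electronic energy at B3LYP-D3(BJ)/def2-SVP in the gas phase is 9.2 kcal/mol higher than counted from the separated molecules. Keep basis-set superposition in mind: with a double-zeta basis, partners that sit close use each other's basis functions, so the complex and the saddle point both come out a few kcal/mol too low relative to the separated molecules. We return to that complex, the minimum at the reactant end of the path. Counted from it, the step has a 15.1 kcal/mol barrier in electronic energy above the complex of the two partners at ωB97M-V/def2-TZVP//B3LYP-D3(BJ)/def2-SVP in the gas phase. In free energy, the same complex gives a 17.3 kcal/mol barrier in free energy (low modes after Grimme, 1 atm) above the complex of the two partners at ωB97M-V/def2-TZVP//B3LYP-D3(BJ)/def2-SVP in the gas phase.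

Where does the step lead? The step shows a -29.2 kcal/mol reaction energy in electronic energy between the minima at the two ends of the path at B3LYP-D3(BJ)/def2-SVP in the gas phase. The ring closes with a -36.9 kcal/mol reaction energy in electronic energy between the minima at the two ends of the path at ωB97M-V/def2-TZVP//B3LYP-D3(BJ)/def2-SVP in the gas phase.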